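Start with the drawing, and read off for yourself which groups sit on the reacting atoms: `C=C(N)/[CH:5]=[CH:9]/[NH:3]CO>>C=C(N)[C@H:5]1[CH-:9][N@H+:3]1CO`. A class here gathers steps in which the same bonds change; in this step a carbon-nitrogen bond forms and a carbon-carbon double bond becomes a single bond; its fellow members are steps that start from one molecule, from a public data set, recomputed here. The class takes in which changing bonds share an atom and leaves out all else in a structure; in size the members go up to 10 non-hydrogen atoms.

What do you find on the left of the arrow? You see one open-chain molecule, with a carbon-carbon double bond between C5 and C9. C5 carries one hydrogen and a vinyl unit, and the inner carbon of that unit bears an amino group, with a methylene end beyond it. C9 carries one hydrogen and N3. And what sits on N3? Besides C9, you find one hydrogen and a hydroxymethyl group. Now, how many bonds form in this step? One: N3-C5 forms, and C9-C5 drops to a single bond. At the saddle point the reacting atoms form a ring of three atoms.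

What is new in the product? You now have a three-membered ring made of N3, C5 and C9. N3 bears a formal positive charge along with its hydrogen and its hydroxymethyl group. C9 bears a formal negative charge and one hydrogen. C5 bears one hydrogen and the amino-substituted vinyl unit.

Geometries from B3LYP-D3(BJ)/def2-SVP; on them electronic energies in the gas phase, barriers from the minimum at the reactant end of the path. This step's barrier is 80.4 kcal/mol at M06-2X/def2-TZVP and 79.3 kcal/mol at ωB97M-V/def2-TZVP: it moves by -1.1 kcal/mol. That move has a median of -1.2 kcal/mol in its class (96 steps computed alike) and runs from -2.0 kcal/mol to 0.0 kcal/mol in eight of ten: this step lies inside that span. Add the class's median to a barrier at M06-2X/def2-TZVP: in eight of ten or more of these steps the sum lay within 1.2 kcal/mol of the barrier at ωB97M-V/def2-TZVP; on a next step of the class allow for as much. Taken as it is, this step's barrier at M06-2X/def2-TZVP misses the one at ωB97M-V/def2-TZVP by 1.1 kcal/mol; the class's median added gives a sum of 79.2 kcal/mol, 0.1 kcal/mol away: within the allowance. This step is itself among the 96 steps counted.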